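Notes to self on the step `C=[N:3][CH:6]=C.C[C:9](N)=[O:7]>>C=[N:3][C:9](C)(N)[O:7][CH:6]=C`. Start with what sits where. In `C=[N:3][CH:6]=C` the nitrogen N3 carries a methylene group through a double bond on one side and the vinyl carbon C6 through a single bond on the other. C6 is double-bonded to a terminal methylene carbon. In `C[C:9](N)=[O:7]` the carbon C9 bears a methyl group, an amino group and the doubly bonded oxygen O7. In the product `C=[N:3][C:9](C)(N)[O:7][CH:6]=C` C9 has four single-bonded neighbours: methyl, amino, N3 and O7. The vinyl group now hangs on O7.

The bookkeeping follows from that. C9-N3 forms. O7-C6 forms. C6-N3 breaks. C9-O7 drops to a single bond. The reacting atoms N3, C9, O7 and C6 form a ring of four atoms at the transition state.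

What would one say from the drawings alone? The forecaster mistook N3 with its lone pair for the only nucleophilic site among the reacting atoms, though the amide oxygen O7 is nucleophilic too. It reasoned that C9 should be the electrophilic partner, though it thought the amino group would deaden it. The forecaster expected N3 to bond to C9 at the outset, which would push charge onto O7. Only then, the forecaster thought, would O7 have the drive to attack C6. From this the forecaster pictured a path in two stages, and it expected the transition state to come late. On cost, the forecaster argued that the amide carbonyl should resist addition. It also thought that the four-centre arrangement would be unfavourable and that the new carbon-oxygen bond would give weak compensation for the vinyl-nitrogen bond.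

Now walk the path. Conventions, so that I can reread this later: the level is B3LYP-D3(BJ)/def2-SVP in the gas phase and the energies are given in electronic energy, unless something else is named; a barrier is counted from the complex of the two partners. Also, by bond order is meant the Wiberg bond order in the IAO basis, by charge the IAO charge.

The place to look is the top of the profile, with all three forming or breaking bonds of the four-atom ring side by side: 61% into the stretch of the path in which the bonds change, the electronic energy at B3LYP-D3(BJ)/def2-SVP in the gas phase stands at 70.4 kcal/mol above the complex of the two partners; C9-N3 is 1.54 Å long (bond order 0.79), O7-C6 is 1.68 Å long (0.58), C6-N3 is 1.64 Å long (0.68). As for the location of that summit, the transition state lies at 61% of the stretch of the path in which the bonds change. Regarding its position, the blind forecast that the transition state would be late does not hold: judged by how far the bond changes have come, the transition state is central.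

Which bond moves when? C9-N3 is half changed at 33% of the stretch of the path in which the bonds change. O7-C6 is half changed at 58% of that stretch. Turning to the sequence: the blind forecast that C9-N3 would change before O7-C6 along the path holds: along the path O7-C6 lags behind C9-N3. For the bond to be given up, along the path C6-N3 lags behind C9-N3. The blind forecast that the path would run in two stages does not hold: the path has a single stage.

Next, look at the product end of the stretch and check the same three distances there: 99% into the stretch of the path in which the bonds change, the electronic energy at B3LYP-D3(BJ)/def2-SVP in the gas phase stands at 40.7 kcal/mol above the complex of the two partners; C9-N3 is 1.46 Å long (bond order 0.94), O7-C6 is 1.42 Å long (0.97), C6-N3 is 2.10 Å long (0.11).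

Finally the height. The profile has a barrier of 70.4 kcal/mol in electronic energy above the complex of the two partners at B3LYP-D3(BJ)/def2-SVP in the gas phase. A single-point energy on the same geometries yields a barrier of 67.9 kcal/mol in electronic energy above the complex of the two partners at ωB97M-V/def2-TZVP//B3LYP-D3(BJ)/def2-SVP in the gas phase. On the size of the climb, the blind forecast of 45.0 kcal/mol for the barrier in electronic energy above the complex of the two partners at B3LYP-D3(BJ)/def2-SVP in the gas phase came out 25.4 kcal/mol too low.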